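Bonds to make between `O=[C:6]=[C:7](F)F` and `COC(=O)OC[C:4]#[CH:8]`: either C6-C4 and C7-C8, or C6-C8 and C7-C4. Two new carbon-carbon bonds form either way. No bond breaks outright in the drawings: C7-C6 drops to a single bond, and the triple bond C4-C8 drops to a double bond. Reading the labels for later: C6 is the carbonyl carbon, C7 carries both fluorines, C4 carries the methyl carbonate chain through its methylene, and C8 carries a hydrogen.

Now the fork, drawn out. The substituted carbon to carbonyl carbon path is `O=[C:6]=[C:7](F)F.COC(=O)OC[C:4]#[CH:8]>>COC(=O)OC[C:4]1=[CH:8][C:7](F)(F)[C:6]1=O`, ending at `COC(=O)OC[C:4]1=[CH:8][C:7](F)(F)[C:6]1=O`, with C6 bonded to C4 and C7 bonded to C8. The unsubstituted carbon to carbonyl carbon path is `O=[C:6]=[C:7](F)F.COC(=O)OC[C:4]#[CH:8]>>COC(=O)OC[C:4]1=[CH:8][C:6](=O)[C:7]1(F)F`, ending at `COC(=O)OC[C:4]1=[CH:8][C:6](=O)[C:7]1(F)F`, with C6 bonded to C8 and C7 bonded to C4. Each of the two products holds a four-membered ring. They differ in which way round the pairs join.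

Open questions for later me. How far has each new bond come at each transition state? How high is each barrier? Do the two products lie at different energies? What do the reacting carbons carry at each saddle point?

A note on terms before going on: by bond order is meant the Wiberg bond order in the IAO basis, by charge the IAO charge, at B3LYP-D3(BJ)/def2-SVP.

Take the substituted carbon to carbonyl carbon path. Its saddle point has C7-C8 at 2.76 Å and C6-C4 at 1.95 Å at the transition state of the substituted carbon to carbonyl carbon path. Which of the two new bonds has come further? At the transition state of the substituted carbon to carbonyl carbon path, C6-C4 is further along than C7-C8.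

Same question for the other pairing. Its saddle point has C7-C4 at 2.81 Å and C6-C8 at 1.93 Å at the transition state of the unsubstituted carbon to carbonyl carbon path. Which bond has come further here? C6-C8 is further along than C7-C4 at the transition state of the unsubstituted carbon to carbonyl carbon path. And where on the path do these saddle points stand? The transition state is early in both paths.

Now the heights, and for those, here the level is ωB97M-V/def2-TZVP//B3LYP-D3(BJ)/def2-SVP in the gas phase, energies are told in electronic energy and a barrier is measured from the separated molecules, save where something else is named. Setting the two paths side by side, from the substituted carbon to carbonyl carbon path to the unsubstituted carbon to carbonyl carbon path the barrier in electronic energy above the separated molecules at ωB97M-V/def2-TZVP//B3LYP-D3(BJ)/def2-SVP in the gas phase goes down by 1.1 kcal/mol, from 9.5 kcal/mol to 8.4 kcal/mol. The unsubstituted carbon to carbonyl carbon path is favoured over the substituted carbon to carbonyl carbon path, of the paths computed.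

What about the two products? In the calculation, the reaction energy in electronic energy between the separate, relaxed molecules of the two sides at ωB97M-V/def2-TZVP//B3LYP-D3(BJ)/def2-SVP in the gas phase on the substituted carbon to carbonyl carbon path, -74.4 kcal/mol, and that on the unsubstituted carbon to carbonyl carbon path, -74.8 kcal/mol, are about the same.

Back to the saddle points, one atom at a time. What does C7 carry? The charge on C7 at the transition state of the unsubstituted carbon to carbonyl carbon path, 0.41 e, is more positive than that at the transition state of the substituted carbon to carbonyl carbon path, 0.38 e. And C6? The charge on C6 at the transition state of the substituted carbon to carbonyl carbon path, 0.26 e, and that at the transition state of the unsubstituted carbon to carbonyl carbon path, 0.25 e, are about the same. What about C4 and C8? The calculation shows 0.00 e on C4 at the transition state of the substituted carbon to carbonyl carbon path, with -0.12 e on C8. The other saddle point has 0.06 e on C4 at the transition state of the unsubstituted carbon to carbonyl carbon path, with -0.15 e on C8.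

Also worth keeping for later: the barrier in electronic energy above the separated molecules at B3LYP-D3(BJ)/def2-SVP in the gas phase on the substituted carbon to carbonyl carbon path, 4.7 kcal/mol, is higher than that on the unsubstituted carbon to carbonyl carbon path, 2.6 kcal/mol.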